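Start with the groups on the ring atoms, read straight off the drawing: `C[C@H:3]1[CH2:4][N:1](C)[C:9]1=O>>C[CH:3]=[CH2:4].C[N:1]=[C:9]=O`. What does C3 carry? A methyl group and one hydrogen, and the drawing marks it as a stereocentre. Its neighbour C4 is a methylene carbon, with two hydrogens and nothing else. N1 bears a methyl group of its own and has no hydrogen. And C9? That is the carbonyl carbon, doubly bonded to its oxygen, with no other substituent. So the ring holds two methyl groups, one on carbon and one on nitrogen, and the two atoms that carry them, C3 and N1, are not bonded to each other. Both of them are bonded to C4 and to C9.

As drawn, from left to right, this step is a [2+2] cycloreversion of a beta-lactam to an alkene and an isocyanate.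

Now take the reactant apart, atom by atom. You have a ring of four atoms in `C[C@H:3]1[CH2:4][N:1](C)[C:9]1=O`, a cyclic amide: walk round it and you pass C3, C4, N1 and C9, and then you are back at C3. Which bonds go? Two of them: C3-C9 breaks, and C4-N1 breaks. These two share no atom; they are the opposite sides of the ring. What happens to the other two sides? C3-C4 rises to a double bond, and N1-C9 rises to a double bond. No bond forms between atoms that were not already joined, so one molecule becomes two.

What do you have at the end? C3 and C4 leave as `[CH2:4]=[CH:3]C`, propene, with the methyl group still on C3 and two hydrogens still on C4. C3 now carries its methyl group, one hydrogen and the double bond, so the stereocentre of the drawing is gone. N1 and C9 leave as `C[N:1]=[C:9]=O`, methyl isocyanate. N1 keeps its methyl group and C9 keeps its oxygen, so the chain runs from the methyl group through N1 and C9 to the oxygen, with two double bonds in a row. Count the atoms on both sides and you find every one of them again.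

At B3LYP-D3(BJ)/def2-SVP in the gas phase: electronic energies, counted from the minimum at the reactant end of the path; a bond's progress is the share made of its change in Wiberg bond order between the path's two ends. The barrier comes to 58.1 kcal/mol, the reaction energy to +13.6 kcal/mol. The saddle point has C3-C9 at 1.79 Å (bond order 0.54) and C4-N1 at 2.31 Å (bond order 0.25). The 34 steps of its class, computed alike, have a median of 66% for how far the two breaking bonds have come at the saddle point, and eight of ten lie between 55% and 66%; here it is 58% on the mean: this step lies inside that span. Up to a reaction energy of +13.8 kcal/mol, their median, these steps make up the less uphill half, with saddle points at a median of 62%; the other half at 66%: in this class the two halves do not part clearly; this step is of the less uphill half. Beside two other classes computed alike, from the most downhill on, each with its median reaction energy and the median of how far the bonds have come at its saddle points: a 1,3-dipolar cycloaddition of a diazo compound to an alkyne, 233 steps: -44.0 kcal/mol, 27%; a loss of carbon dioxide from a beta-lactone ([2+2] cycloreversion to an alkene), 142 steps: -14.7 kcal/mol, 59%; this step's class, 34 steps: +13.8 kcal/mol, 66%. Over the steps of this step's class the bond in C3-C9's place is the further along at the saddle point in 0 of every 100, the one in C4-N1's place in 94; in 6 the two are level or no call can be made; in this step C4-N1 is the further along.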